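`CO[C:3]1=[C:5](Cl)[CH2:2][S:4](=O)(=O)[CH2:8]1`

The reactant ring has five members: S4, C2, C5, C3 and C8. S4 carries two oxygen atoms as a sulfone and is joined to two methylene carbons, C2 and C8. Between those methylene carbons lies the ring's one double bond, which joins C3 to C5, and each end of it bears a substituent: a methoxy group on C3 and a chlorine atom on C5. C2 is thus bonded to the chlorine-bearing carbon and C8 to the methoxy-bearing carbon, so the two carbon-sulfur bonds differ as drawn, although each joins a methylene carbon to the same sulfur atom.

The step is drawn as `CO[C:3]1=[C:5](Cl)[CH2:2][S:4](=O)(=O)[CH2:8]1>>CO[C:3]([C:5](Cl)=[CH2:2])=[CH2:8].O=[S:4]=O`. Read from left to right, the drawing takes the sulfur atom and its two oxygen atoms out of the ring as sulfur dioxide, `O=[S:4]=O`, and leaves the diene `[CH2:2]=[C:5](Cl)[C:3](=[CH2:8])OC`, an open chain of four carbons running C8, C3, C5, C2. One molecule thus gives two, and every species is drawn without formal charge. Two bonds break: C2-S4 and C8-S4. No bond forms between atoms that were unbonded in the reactant. C2-C5 rises to a double bond, C3-C8 rises to a double bond, and C5-C3 drops to a single bond. The diene therefore has C2 and C8 as its methylene ends, each still carrying two hydrogens, and C5 and C3 as its inner carbons. The chlorine atom stays on C5 and the methoxy group stays on C3, and their bonds to the chain are drawn unchanged on both sides.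

No structure was relaxed in a solvent: each number there rests on single points at the gas-phase geometries and is set against the gas phase; energies are electronic, at B3LYP-D3(BJ)/def2-SVP, the barrier counted from the minimum at the reactant end of the path; 0.5 kcal/mol or less counts as about the same. Extrusion of the sulfur dioxide unit from the ring has a barrier of 18.0 kcal/mol in the gas phase, as computed. For acetonitrile, the conductor-like model leaves the barrier unchanged to the tenth of a kcal/mol; SMD raises it by 0.2 kcal/mol: both count as about the same as in the gas phase. For toluene, the conductor-like model raises the barrier by 0.2 kcal/mol; SMD raises it by 0.3 kcal/mol: both count as about the same as in the gas phase. In the conductor-like model the barrier comes out about the same in acetonitrile and in toluene: 0.2 kcal/mol apart. By charge is meant the IAO charge. The labelled atoms are the ring atoms C2, C3, C5, C8 and S4, and at them C2-S4 and C8-S4 break, C2-C5 and C3-C8 rise to double bonds, and C5-C3 drops to a single bond. At the transition state the labelled atoms bear 0.56 e less charge, signs aside, than at the reactant end of the path. In every 100 steps computed alike whose labelled atoms bear over 0.10 e less charge, signs aside, at the transition state, acetonitrile in the conductor-like model lowers the barrier in 31, raises it in 33 and leaves it about the same in 36: this step belongs to the 36 with about the same barrier; in SMD acetonitrile leaves this step's barrier about the same. This step's gas-phase barrier is better taken from ωB97M-V/def2-TZVP, which on the same geometries gives 32.2 kcal/mol.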